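`[RhH:3]<-1(<-[CH2:5]=[CH:1]1Cn1c(c2ccccc2c(n1)Cc1ccc(cc1)OC)=O)(<-[C-]#[O+])(<-[C-:4]#[O+])<-[P](C)(C)C`

The organic partner is a phthalazinone: its ring nitrogen next to the carbonyl carries an allyl arm, the carbon beside the other ring nitrogen carries a methoxy-substituted benzyl group, and the terminal alkene of the arm, C1-C5, sits side-on on Rh3. `[RhH:3]<-1(<-[CH2:5]=[CH:1]1Cn1c(c2ccccc2c(n1)Cc1ccc(cc1)OC)=O)(<-[C-]#[O+])(<-[C-:4]#[O+])<-[P](C)(C)C>>[Rh:3](<-[C-]#[O+])(<-[C-:4]#[O+])(<-[P](C)(C)C)[C@H:1](Cn1c(=O)c2c(c(Cc3ccc(cc3)OC)n1)cccc2)[CH3:5]` At the start Rh3 carries trimethylphosphine and two carbon monoxide ligands, and the hydrogen H3 sits on the same metal, while C4 is the carbon of one carbonyl ligand. The neural network potential OrbMol v2 yielded both geometries and energies. In the drawing C5-H3 forms while Rh3-H3 and Rh3-C5 break, and the end drawing has Rh3 attached to C1 alone, with C5 now a methyl group carrying the former H3. The drawing shows an insertion of an alkene into a rhodium-hydrogen bond that gives the branched alkyl. The drawing gives the connections and leaves the motion open. Is the alkene already lined up with the hydrogen it will receive? At the start the alkene lies across the line from Rh3 to H3, so its turn is part of the climb. How far has H3 travelled when the system reaches the top of the climb? Rh3-H3 passes from 1.57 Å before the step to 1.63 Å at the saddle point, and C5-H3 is 1.62 Å at the saddle point and 1.09 Å after the step. Does the alkene keep its hold on the metal there? At the saddle point Rh3-C5 stands at 2.27 Å, and at the transition state Rh3-C1 stands at 2.15 Å. What has become of the carbon-carbon bond of the alkene? C1-C5 stands at 1.42 Å at the transition state, against 1.39 Å before the step and 1.53 Å after the step. What shape does the four-membered arrangement of Rh3, C1, C5 and H3 take? The angle C1-Rh3-H3 measures 79° at the saddle point, and at the transition state the angle Rh3-H3-C5 comes to 89°. Does the carbonyl ligand at C4 take part? Rh3-C4 runs from 1.93 Å before the step to 1.90 Å in the transition structure. How many ligand arrangements enter the comparison? One arrangement of the ligands was computed. OrbMol v2 approximates ωB97M-V/def2-TZVPD, and a small network taught at this level on similar steps corrected the electronic energies. Zero-point energy is missing from the electronic energies, while a hydrogen moves in this step. Barriers start from the starting form, as gas-phase electronic energy. The step passes through a saddle point 12.9 kcal/mol above the start. One initial conformer underlies the barrier. The second minimum sits 8.8 kcal/mol below the first.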